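`COC(=O)[C:7]1=[C:2](c2cccc(Cl)c2)[CH2:9][C:1](=O)[O:5][CH2:3]1`

Six atoms form the ring of the reactant, and two groups stand on it: a methyl ester group on C7 and, on C2, a phenyl ring with a chlorine at its meta position. C7 and C2 are the two ends of the ring's carbon-carbon double bond. The step as drawn is `COC(=O)[C:7]1=[C:2](c2cccc(Cl)c2)[CH2:9][C:1](=O)[O:5][CH2:3]1>>COC(=O)[C:7]([C:2](c1cccc(Cl)c1)=[CH2:9])=[CH2:3].O=[C:1]=[O:5]`.

The step drawn here, read from left to right, is a retro-hetero-Diels-Alder loss of carbon dioxide from a 3,6-dihydro-2-pyranone to a diene.

What completes the ring? C9 and C3 are methylene carbons, each with two hydrogens. C9 lies between C2 and the carbonyl carbon C1, and C3 lies between C7 and the ring oxygen O5. C1 carries a doubly bonded oxygen outside the ring and a single bond to O5, so C1 and O5 belong to a cyclic ester.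

Which bonds are lost? Two single bonds of the ring break: C9-C1 and C3-O5. These two bonds are what holds the carboxyl unit to the chain of four carbons C9, C2, C7 and C3.

What becomes of the bonds that remain? C9-C2 rises to a double bond. C7-C3 rises to a double bond. O5-C1 rises to a double bond. C2-C7, the double bond of the reactant, drops to a single bond. No hydrogen changes its carbon in this step, and the bonds of the methyl ester group and of the chlorophenyl ring appear in none of these changes.

What comes out? Two molecules do: `[CH2:3]=[C:7]([C:2](=[CH2:9])c1cccc(Cl)c1)C(=O)OC`, an open diene with methylene ends at C9 and C3, and `O=[C:1]=[O:5]`, in which C1 bears both oxygens.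

Both barriers are electronic energies in the gas phase, counted from the reactant at its lowest located minimum, on geometries from B3LYP-D3(BJ)/def2-SVP. At B3LYP/def2-SVP this step's barrier is 40.7 kcal/mol, at B3LYP-D3(BJ)/def2-SVP 39.5 kcal/mol: a move by -1.2 kcal/mol. That move has a median of -1.0 kcal/mol in its class (476 steps computed alike) and runs from -1.7 kcal/mol to -0.1 kcal/mol in eight of ten: this step lies inside that span. What to allow for on a next step of this class computed alike: 0.9 kcal/mol around the barrier at B3LYP/def2-SVP with the class's median added, as in eight of ten or more of these steps. Held against this step: the sum, 39.7 kcal/mol, lies 0.2 kcal/mol from the barrier at B3LYP-D3(BJ)/def2-SVP, 39.5 kcal/mol: inside the allowance.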